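Begin with what the drawings alone allow. The partner `C[C:9]#[C:1]C(F)F` is common to both members, with a methyl group on C9 and a difluoromethyl group on C1. The other partner is `[CH2:7]=[S+:2][O-:3]` in the hydrogen member, where C7 carries two hydrogens, and `N#CC[C:7](CC#N)=[S+:2][O-:3]` in the cyanomethyl member, where C7 carries two cyanomethyl groups. Each cyano group stands one carbon away from C7. Two new bonds must appear, C7-C1 and O3-C9, and they close a five-membered ring containing S2. The one change therefore sits directly on an atom that gains a bond.

What could be foreseen from this alone? The forecaster expected the cyano groups to draw electron density away from C7 and to weaken its interaction with the triple bond. It reasoned that C7 would also have to pyramidalise against two branching substituents. It argued that this distortion would add to the barrier. The forecaster concluded that the hydrogen member would have the lower barrier, and it also judged how wide the gap would be.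

Energies are given in electronic energy at ωB97M-V/def2-TZVP//B3LYP-D3(BJ)/def2-SVP in the gas phase, unless something else is named, and a barrier is counted from the complex of the two partners. The blind forecast that the hydrogen member would have the lower barrier holds: the barrier in electronic energy above the complex of the two partners at ωB97M-V/def2-TZVP//B3LYP-D3(BJ)/def2-SVP in the gas phase for the cyanomethyl member, 27.1 kcal/mol, is higher than that for the hydrogen member, 24.2 kcal/mol. As for the width of the gap, the blind forecast of 5.0 kcal/mol for the gap by which the hydrogen member would lie below the other, both barriers taken in electronic energy above the complex of the two partners at ωB97M-V/def2-TZVP//B3LYP-D3(BJ)/def2-SVP in the gas phase, came out 2.1 kcal/mol too large. Between the two members, the barrier in electronic energy above the complex of the two partners at ωB97M-V/def2-TZVP//B3LYP-D3(BJ)/def2-SVP in the gas phase of the cyanomethyl member lies 2.9 kcal/mol above that of the hydrogen member.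

A barrier alone says nothing about the structure at its top, so the transition states need a look of their own. How far have the forming bonds come? Bond orders are Wiberg bond orders in the IAO basis and charges are IAO charges, at B3LYP-D3(BJ)/def2-SVP. The mean share of their change in bond order that the two forming bonds have made at the transition state of the hydrogen member, 29%, and that at the transition state of the cyanomethyl member, 29%, are about the same. The transition state is early in both members. A mean can hide an uneven pair, so how evenly do the bonds change? The synchronicity at the transition state of the cyanomethyl member, 0.85, is larger than that at the transition state of the hydrogen member, 0.79.

The change was made at C7, and its charge is the next thing to check. The charge on C7 at the transition state of the cyanomethyl member, -0.12 e, is more positive than that at the transition state of the hydrogen member, -0.45 e. What of C1, the atom facing it? The charge on C1 at the transition state of the hydrogen member, -0.14 e, is more positive than that at the transition state of the cyanomethyl member, -0.17 e. The other forming bond joins O3 to C9. At its oxygen end, the charge on O3 at the transition state of the hydrogen member, -0.72 e, is more negative than that at the transition state of the cyanomethyl member, -0.69 e. At its carbon end, the charge on C9 at the transition state of the hydrogen member, 0.09 e, is more negative than that at the transition state of the cyanomethyl member, 0.12 e.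

Where does each path end? The reaction energy in electronic energy between the minima at the two ends of the path at ωB97M-V/def2-TZVP//B3LYP-D3(BJ)/def2-SVP in the gas phase for the cyanomethyl member, -52.2 kcal/mol, is lower than that for the hydrogen member, -50.3 kcal/mol.

One check remains: what do the barriers look like with the method used for the geometries? The hydrogen member has a barrier of 17.7 kcal/mol in electronic energy above the complex of the two partners at B3LYP-D3(BJ)/def2-SVP in the gas phase for the hydrogen member. The cyanomethyl member has a barrier of 20.2 kcal/mol in electronic energy above the complex of the two partners at B3LYP-D3(BJ)/def2-SVP in the gas phase for the cyanomethyl member.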